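Read from the left, the drawing sets a chain of three nitrogen atoms beside an alkene, and every reacting atom bears a group: `CC(=O)[N-:4]/[N+:6](C)=[N:2]/C.C/[CH:8]=[CH:1]/OC(F)(F)F>>CC(=O)[N:4]1[N:6](C)[N:2](C)[C@H:8](C)[C@H:1]1OC(F)(F)F`. The step drawn here, read from left to right, is a 1,3-dipolar cycloaddition of an azimine to an alkene. In the azimine `C/[N:2]=[N+:6](\C)[N-:4]C(C)=O`, N4 carries an acetyl group and the formal negative charge; N6, the middle nitrogen, carries a methyl group and the formal positive charge; N2, joined to N6 by the drawn double bond, carries a methyl group of its own. The alkene `C/[CH:8]=[CH:1]/OC(F)(F)F` is drawn with a trans double bond between C8 and C1: C8 bears a methyl group, and C1 bears a trifluoromethoxy group attached through its oxygen atom. The product side holds one molecule, `CC(=O)[N:4]1[C@H:1](OC(F)(F)F)[C@@H:8](C)[N:2](C)[N:6]1C`, a five-membered ring of three nitrogen atoms and two carbon atoms. Two bonds are new there, N2-C8 and N4-C1: the methyl-bearing end nitrogen joins the methyl-bearing alkene carbon, and the acetyl-bearing nitrogen joins the carbon with the trifluoromethoxy group. N2-N6 drops to a single bond, and C8-C1 drops to a single bond. No bond breaks in the drawing. The formal charges on N4 and N6 are absent from the product, which is drawn neutral. C8 and C1 are stereocentres there, each drawn with a defined configuration. Throughout this class two molecules become one; a single level serves throughout, B3LYP-D3(BJ)/def2-SVP in the gas phase, for geometries and harmonic frequencies too; each reaction energy is the difference between the separate, relaxed molecules of the two sides: what the product side has, less what the reactant side has; each species counts as an ideal gas at 1 atm, 298.15 K. The electronic reaction energy of this step, -51.5 kcal/mol, becomes -32.4 kcal/mol in free energy: the correction amounts to +19.1 kcal/mol. By itself the entropy term is +15.6 kcal/mol: of two molecules' translation and rotation only one molecule's is left in the product; zero-point energy and thermal enthalpy make up the other +3.5 kcal/mol of the correction. For the 22,021 computed steps of whatever class in which two molecules become one, the largest with 28 non-hydrogen atoms, the corrections centre on a median of +18.1 kcal/mol, with four in five between +16.1 kcal/mol and +19.7 kcal/mol; for a similar step of a class not counted here: add 18.1 kcal/mol to its electronic reaction energy; margin 2.0 kcal/mol. The margin is too narrow for some kinds of joining, though, whose correction is only about 15 kcal/mol. Among 232 counted steps of this class the median correction is +19.0 kcal/mol; +17.4 kcal/mol to +19.8 kcal/mol holds four in five; the step told here stands inside that range. To estimate the reaction energy in free energy of a further step of this class, add 19.0 kcal/mol to its electronic reaction energy and allow 1.6 kcal/mol, as far as that range reaches from the median; it is the correction's spread that the margin measures: how accurate the reaction energy is at this level is another matter. On this step, by the count of molecules alone, -51.5 kcal/mol plus 18.1 kcal/mol gives -33.4 kcal/mol, 1.0 kcal/mol from the computed -32.4 kcal/mol: inside the count's margin of 2.0 kcal/mol. By the class's median, -51.5 kcal/mol plus 19.0 kcal/mol, the estimate for this step is -32.5 kcal/mol: a gap of 0.1 kcal/mol to the computed -32.4 kcal/mol, inside the class's margin of 1.6 kcal/mol; of the two the class's rule lands nearer.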